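Start with the bonds to be made and broken in `C[N:6]1[C:10](=[O:2])[C:8](=[O:9])[CH:3]=[C:1]1c1cccc(C(F)(F)F)c1>>C/[N:6]=[C:1](\c1cccc(C(F)(F)F)c1)[CH:3]=[C:8]=[O:9].[C-:10]#[O+:2]`: N6-C10 and C10-C8 break, and no new bond forms between atoms that were apart. Now read the reactant with me. You have a ring of five atoms: N6, C10, C8, C3 and C1. N6 carries a methyl group, C10 and C8 carry the carbonyl oxygens O2 and O9, C3 carries the one ring hydrogen, and C1 carries an aryl ring with a trifluoromethyl group at its meta position. C3-C1 is the carbon-carbon double bond of the ring.

What does C10 keep? Just O2. N6-C10 and C10-C8 are the two ring bonds at C10, so breaking both takes C10 and O2 out of the ring as one unit. That unit is carbon monoxide, `[C-:10]#[O+:2]`, and C10-O2 goes from the double bond drawn in the ring to the triple bond drawn in the product.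

And what stays behind? The open chain `C/[N:6]=[C:1](/[CH:3]=[C:8]=[O:9])c1cccc(C(F)(F)F)c1`. Walk along it from the nitrogen end. N6 keeps the methyl group and C1, and N6-C1 rises to a double bond. That is an imine. C3-C1 drops to a single bond, and C1 still holds the aryl ring. C8-C3 rises to a double bond. C8-O9 is drawn double on both sides, and C3, C8 and O9 make up a ketene. Count the bonds at each atom of the chain and you get three at nitrogen and four at every carbon, with no formal charge anywhere on it.

All of this belongs to one step, with one saddle point joining the reactant to the two products. How high is that saddle point?

Energies are electronic, at B3LYP-D3(BJ)/def2-SVP; the barrier is counted from the minimum at the reactant end of the path; each number in a solvent rests on single points at the gas-phase geometries and is set against the gas phase; 0.5 kcal/mol or less counts as about the same. In the calculation this ring opening has a barrier of 45.0 kcal/mol in the gas phase. The conductor-like model raises the barrier by 5.3 kcal/mol in acetonitrile and raises it by 2.8 kcal/mol in toluene. SMD raises the barrier by 7.0 kcal/mol in acetonitrile and raises it by 4.6 kcal/mol in toluene. Between the conductor-like model and SMD the barrier differs most for toluene: by 1.8 kcal/mol, SMD's being the higher. The charges are IAO charges. The labelled atoms are N6, C10, C8, C3 and C1 of the ring as drawn and the two carbonyl oxygens O2 and O9, and the bonds that change at them are N6-C10, C10-C8, N6-C1, C10-O2, C8-C3, C3-C1 and C8-O9. The labelled atoms bear 0.13 e less charge, whatever its sign, at the transition state than at the reactant end of the path. Of every 100 steps computed alike whose labelled atoms bear over 0.10 e less charge, signs aside, at the transition state, acetonitrile in the conductor-like model lowers the barrier in 31, leaves it about the same in 35 and raises it in 34: this step is one of the 34 with the higher barrier; in SMD acetonitrile raises this step's barrier.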